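I see a methyl group that has to change hands inside one small molecule. That was also the forecaster's first thought, and the forecaster pictured a methyl carbon bridging nitrogen and oxygen inside a ring of four atoms.

I read the drawing for myself. The reactant is `C[O:2][CH:4](N)[NH:9][CH3:7]`. C4 carries O2, N9 and an amino group. N9 carries the methyl carbon C7. The products are `[H]/[N:9]=[CH:4]\N` and `C[O:2][CH3:7]`. I commit to the bond list. C7-O2 forms. C7-N9 breaks. C4-O2 breaks. The reacting atoms O2, C4, N9 and C7 make a ring of four.

Now the forecast, item by item. The forecaster reasoned that a methyl carbon in such a ring would be attacked and released on nearly the same side. It reasoned that the inversion which makes methyl transfer easy would be unavailable, so the bonding at C7 would be poor. From that it expected a barrier above what an open substitution would cost. The forecaster thought the two amino groups would bring the barrier down somewhat. On geometry, the forecaster expected the methyl carbon to sit about equally distant from nitrogen and oxygen, with both partial bonds long. It expected the forming bond to oxygen to be slightly the shorter one, since it judged oxygen the smaller atom. The forecaster assumed that bond making and bond breaking would be roughly synchronous and that the reaction would not be strongly downhill, so it guessed a central transition state.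

I turn to the calculation, geometry before energy. The saddle point has 2.12 Å for C7-O2 and 2.06 Å for C7-N9 and 2.36 Å for C4-O2 at the transition state. The guess that C7-O2 would be slightly shorter than C7-N9 does not hold: it is slightly longer.

I want bond orders next, and I fix what they mean: bond orders are Wiberg bond orders in the IAO basis and charges are IAO charges, at B3LYP-D3(BJ)/def2-SVP on the data set's geometries. The methyl carbon shows a bond order of 0.46 for C7-O2 at the transition state and a bond order of 0.43 for C7-N9. The bond from C4 to the leaving oxygen is my next question: the bond order of C4-O2 at the transition state, 0.11, is smaller than that of C7-N9, 0.43. Beside it the calculation gives a bond order of 1.61 for C4-N9 at the transition state. On how far each bond has come: C7-O2 stands at 46% of its change in bond order, and C7-N9 stands at 58% of its change in bond order. For the third bond, C4-O2 stands at 89% of its change in bond order. With C4-O2 this far ahead, bond making and bond breaking are less synchronous than the forecaster assumed. Averaged, the three forming and breaking bonds have made 64% of their change in bond order on average.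

I check the charges around the ring. The calculation gives O2 with a charge of -0.60 e and C4 with a charge of 0.21 e.

Now I need energies, and a convention for them: barriers are counted from the reactant as the data set optimised it on its own; unless something else is named they are given in electronic energy, in the gas phase, at B3LYP-D3/TZVP. The RGD1 data set gives the energies, at B3LYP-D3/TZVP; ours, on the set's geometries, are the bond orders and charges, at B3LYP-D3(BJ)/def2-SVP; the set assigned the saddle point to this reaction with a trained classifier, and it reports no path followed from it at a DFT level. For the forward step the calculation gives a barrier in electronic energy at B3LYP-D3/TZVP in the gas phase (above the reactant as the data set optimised it on its own) that comes to 85.2 kcal/mol. Between the two sides it gives a reaction energy of 11.0 kcal/mol in electronic energy at B3LYP-D3/TZVP in the gas phase (between the molecules of the two sides, each as the data set optimised it on its own). For the way back it gives a 74.3 kcal/mol reverse barrier in electronic energy at B3LYP-D3/TZVP in the gas phase (above the separate products, each as the data set optimised it on its own).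

I go through the verdicts one at a time. On the forming bond: the blind forecast of 2.00 Å for C7-O2 at the transition state is 0.12 Å shorter than the calculated value and counts as a hit. On the breaking bond at the methyl carbon: the forecast of 2.05 Å for C7-N9 is 0.01 Å shorter than the calculated value and counts as a hit. On the position of the saddle point: the blind forecast that the transition state would be central does not hold: this is a late transition state. On the barrier: the blind forecast of 55.0 kcal/mol for the barrier in electronic energy at B3LYP-D3/TZVP in the gas phase (above the reactant as the data set optimised it on its own) lies 30.2 kcal/mol under the calculated value.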